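Student: What does this aryl radical do with the allyl group on its nitrogen, and how high is the step?

Tutor: Begin with the drawing: `O=C(c1c2n(nc1)c(C)cc(n2)C)N(c1ccc(c[c:2]1)C)C[CH:8]=[CH2:5]>>c1c(C)c[c:2]2c(c1)N(C[CH:8][CH2:5]2)C(=O)c1cnn2c1nc(cc2C)C`. C2, the aryl carbon drawn with the unpaired electron, stands next to the ring carbon that bears the amide nitrogen. A methyl group sits on the same aryl ring, opposite that nitrogen. The nitrogen also carries a carbonyl group, attached to a fused ring system with two methyl groups of its own, and the allyl group. In the allyl group, C5 is the terminal methylene end of the double bond, and C8 is the inner carbon, joined to the methylene group on nitrogen.

Now compare the two sides. C5 and C2 are bonded in the product, so C5-C2 forms, and C5-C8 falls to a single bond. The product is drawn with the unpaired electron on C8. The change drawn is an attack of an aryl radical on an allyl group that makes a six-membered ring.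

Two questions are open. How close are C5 and C2 at the saddle point? And how long is C5-C8 there? The optimised transition state has a C5-C2 distance of 2.32 Å at the saddle and a C5-C8 distance of 1.35 Å in the transition structure. For comparison with the two sides, the calculation puts a C5-C8 distance of 1.32 Å at the reactant end of the path and a C5-C8 distance of 1.49 Å at the path's product end. The new bond itself shows C5-C2 of length 1.51 Å at the path's end.

What remains is the energy: how high is this step, and where does it finish? For the energies, the scale is gas-phase electronic energy, from the reactant-side minimum. Behind both geometries and energies stands OrbMol v2, which is a neural network potential. The step has a barrier of 5.2 kcal/mol. Beside it stands a reaction energy of -39.6 kcal/mol from one end of the path to the other. The path started from a single starting conformer. The potential imitates ωB97M-V/def2-TZVPD.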